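`CCC[CH2:9][CH2:3][O:1][C:2](SC)=[S:7]`

C2 is bonded to a methylthio sulfur, to O1 and, by a double bond, to S7. O1 links C2 to C3, a methylene carbon. Next to C3 stands C9, which holds H9 and a propyl chain.

The step as drawn is `CCC[CH2:9][CH2:3][O:1][C:2](SC)=[S:7]>>CCC[CH:9]=[CH2:3].CS[C:2](=[O:1])[SH:7]`. The step drawn here, read from left to right, is a Chugaev elimination.

Which bonds are at stake? H9-S7 forms, and H9-C9 and C3-O1 break. C9-C3 rises to a double bond, O1-C2 rises to a double bond, and C2-S7 drops to a single bond. H9, S7, C2, O1, C3 and C9 are the reacting atoms, and at the transition state they form a ring of six atoms.

What should the structures lead one to look for? From the structures alone, S7 would act as an internal base toward H9. The forecaster reasoned that sulfur would be a weak base next to oxygen, so C3-O1 should change ahead of H9-S7. It pictured all of this in one passage through a single saddle. That saddle should lie central between reactant and product. The forecaster argued that the cyclic arrangement would let both changes proceed at once with no free ion, so the barrier should be moderate for the pyrolysis of one molecule.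

Now to the path. Energies are given in electronic energy at B3LYP-D3(BJ)/def2-SVP in the gas phase, unless something else is named, and a barrier is counted from the minimum at the reactant end of the path. By bond order is meant the Wiberg bond order in the IAO basis. Take the three bonds H9-S7, H9-C9 and C3-O1: 4% into the stretch of the path in which the bonds change, the electronic energy at B3LYP-D3(BJ)/def2-SVP in the gas phase stands at 20.5 kcal/mol above the minimum at the reactant end of the path; H9-S7 is 2.22 Å long (bond order 0.05), H9-C9 is 1.10 Å long (0.88), C3-O1 is 1.57 Å long (0.82).

Where does the transition state lie? The transition state comes at 57% of the stretch of the path in which the bonds change. What do H9-S7, H9-C9 and C3-O1 look like there? 57% into the stretch of the path in which the bonds change, the electronic energy at B3LYP-D3(BJ)/def2-SVP in the gas phase stands at 38.8 kcal/mol above the minimum at the reactant end of the path; H9-S7 is 1.82 Å long (bond order 0.31), H9-C9 is 1.24 Å long (0.58), C3-O1 is 2.07 Å long (0.31). The blind forecast that the transition state would be central holds: the three forming and breaking bonds have made 45% of their change in bond order at the transition state, on average: by that measure (under 40% early, over 60% late) it is central; where it lies on the way, in per cent of the stretch, is another measure.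

How high is the saddle? The calculation gives a barrier of 44.8 kcal/mol in electronic energy above the minimum at the reactant end of the path at ωB97M-V/def2-TZVP//B3LYP-D3(BJ)/def2-SVP in the gas phase. Beside it stands a barrier of 38.8 kcal/mol in electronic energy above the minimum at the reactant end of the path at B3LYP-D3(BJ)/def2-SVP in the gas phase. The blind forecast of 32.0 kcal/mol for the barrier in electronic energy above the minimum at the reactant end of the path at B3LYP-D3(BJ)/def2-SVP in the gas phase came out 6.8 kcal/mol too low.

Do the bonds change together or one after the other? Along the path C3-O1 changes before H9-C9. Along the stretch, C3-O1 reaches half of its change at 47% of the stretch of the path in which the bonds change, H9-C9 reaches half of its change at 63% of that stretch, and H9-S7 reaches half of its change at 65% of that stretch. On the pair C3-O1 and H9-S7, the blind forecast that C3-O1 would change before H9-S7 along the path has the numbers leaning in its favour: they put C3-O1 ahead, though not by enough on every measure for a firm call.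

How many stages does the path run in? The forecast that the path would run in one stage holds: the path runs in one stage.

Return to H9-S7, H9-C9 and C3-O1: 96% into the stretch of the path in which the bonds change, the electronic energy at B3LYP-D3(BJ)/def2-SVP in the gas phase stands at 22.9 kcal/mol above the minimum at the reactant end of the path; H9-S7 is 1.36 Å long (bond order 0.89), H9-C9 is 1.93 Å long (0.06), C3-O1 is 2.33 Å long (0.05).

The point at 96% of that stretch is not the path's end: its energy stands 15.9 kcal/mol above the minimum at the product end of the path. The step has a reaction energy in electronic energy between the minima at the two ends of the path at B3LYP-D3(BJ)/def2-SVP in the gas phase that comes to 7.0 kcal/mol.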